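Look at the board with me: `Fc1ccccc1[C:9]#[N+:2][S-:3].N#CC[CH:8]=[CH2:7]>>N#CC[C@@H:8]1[S:3][N:2]=[C:9](c2ccccc2F)[CH2:7]1`. At first sight the forecaster thought of a reactive dipole meeting an unactivated alkene. The step drawn here, read from left to right, is a 1,3-dipolar cycloaddition of a nitrile sulfide to an alkene. Partner A is `Fc1ccccc1[C:9]#[N+:2][S-:3]`, which bears N2, S3 and C9, and partner B is `[CH2:7]=[CH:8]CC#N`, which bears C7 and C8.

Before anything else, read the drawings yourself. In partner A, C9 carries the ortho-fluorophenyl ring and is triple-bonded to N2, and N2 bears S3. N2 has the formal positive charge and S3 the formal negative one. In partner B, C7 is the methylene end of the double bond, while C8 carries the cyanomethyl arm. Which bonds must form? C9-C7 forms, and S3-C8 forms. C7-C8 drops to a single bond. Now look at the product, `N#CC[C@H]1CC(c2ccccc2F)=NS1`, and you will find a five-membered ring.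

How high should the climb be? The forecaster reasoned that a nitrile sulfide would be intrinsically reactive. It expected the aryl group to offer only weak conjugative stabilization. The forecaster argued that the unactivated alkene would hold the reaction back. A bimolecular cycloaddition should also pay a large entropic price at standard conditions. From these points the forecaster inferred a value for the free energy barrier.

And what about the two new bonds? The forecaster reasoned that C9-C7 would join two small atoms at the electrophilic nitrile carbon. It expected S3-C8 to stay long at the transition state, since sulfur bonds should be long anyway. It judged that a moderately exergonic ring closure would leave the transition state central.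

Now let us open the calculation. You need its convention before any number: energies are given in free energy (low modes after Grimme, 1 M) at ωB97X-D/def2-TZVP//B3LYP-D3(BJ)/def2-SVP in the gas phase, unless something else is named, and a barrier is counted from the separated molecules. Start with the shape of the path: the path runs in one stage.

How high is the barrier? The calculation gives a 23.1 kcal/mol barrier in free energy (low modes after Grimme, 1 M) above the separated molecules at ωB97X-D/def2-TZVP//B3LYP-D3(BJ)/def2-SVP in the gas phase. The blind forecast of 25.0 kcal/mol for the barrier in free energy (low modes after Grimme, 1 M) above the separated molecules at ωB97X-D/def2-TZVP//B3LYP-D3(BJ)/def2-SVP in the gas phase came out 1.9 kcal/mol too high, which counts as a hit. And the energy of the step as a whole? Here you have a reaction energy in free energy (low modes after Grimme, 1 M) between the separate, relaxed molecules of the two sides at ωB97X-D/def2-TZVP//B3LYP-D3(BJ)/def2-SVP in the gas phase that comes to -33.9 kcal/mol.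

Next comes the geometry, one new bond at a time. The optimised structure has a C9-C7 distance of 2.25 Å at the transition state. The forecast of 2.25 Å for C9-C7 came out exactly right, which counts as a hit. The closed ring has a C9-C7 distance of 1.53 Å at the product end of the path.

What about the bond to sulfur? The saddle point shows an S3-C8 distance of 2.74 Å at the transition state. The forecast of 2.55 Å for S3-C8 came out 0.19 Å too short. In the ring you then find an S3-C8 distance of 1.86 Å at the product end of the path.

Which pair of frontier orbitals lies closer? On one side you have the HOMO of partner A at -5.8 eV at B3LYP-D3(BJ)/def2-SVP and the LUMO of partner A at -2.1 eV at B3LYP-D3(BJ)/def2-SVP. Opposite them stand the HOMO of partner B at -7.9 eV at B3LYP-D3(BJ)/def2-SVP and the LUMO of partner B at -0.5 eV at B3LYP-D3(BJ)/def2-SVP. The gap from the HOMO of partner B to the LUMO of partner A at B3LYP-D3(BJ)/def2-SVP, 5.8 eV, is larger than the gap from the HOMO of partner A to the LUMO of partner B at B3LYP-D3(BJ)/def2-SVP, 5.3 eV.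

For what comes next, the charges are IAO charges and the bond orders are of Wiberg's kind, in the IAO basis, at B3LYP-D3(BJ)/def2-SVP. Which way does charge flow? Partner A has given up 0.04 e of charge at the transition state, and partner B has taken up 0.04 e of charge at the transition state. Set side by side, S3 shows -0.08 e on S3 at the reactant end of the path and 0.04 e on S3 at the transition state.

Finally, how far along the path does the saddle point stand? C9-C7 has covered 29% of the way to its product bond order, and S3-C8 has covered 26% of the way to its product bond order. The bond order of C9-C7 at the transition state, 0.29, and that of S3-C8, 0.25, are about the same. Among the old bonds you find a bond order of 2.11 for C9-N2 at the transition state and a bond order of 1.66 for C7-C8. On average the two forming bonds stand at 28% of their change in bond order. The blind forecast that the transition state would be central does not hold: the transition state is early.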